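The first thought on seeing `O=[N+]([O-])c1ccc(-c2cc[c:8]([N:2]=[N+:4]=[N-:3])[n:9]c2)cc1>>O=[N+]([O-])c1ccc(-c2cc[c:8]3[n:2][n:4][n:3][n:9]3c2)cc1` would be that N9 of the pyridine ring should turn its lone pair on N3, the end nitrogen of the azide at C8.

As drawn, from left to right, this step is an azide-tetrazole ring closure.

The drawing itself is plain enough. The azide chain runs out from C8 through N2 and N4 to N3, and N9 is the ring atom right beside C8. A nitrophenyl group sits on the ring carbon para to C8, and it is drawn the same on both sides. As drawn, one new bond appears, N9-N3, and nothing breaks. The product carries a five-membered ring of four nitrogens and one carbon, fused to the six-membered pyridine ring.

The forecaster pictured a closure in which the azide chain would bend toward N9 while the new bond shortened. The forecaster reasoned that the nitrophenyl group would pull electron density out of the pyridine ring. The forecaster thought that N9 would then be a weaker attacker, and that this should raise the barrier somewhat. The forecaster argued that the azide end should still be a good target for N9. The forecaster thought the azide could lie in the plane of the ring with N3 pointing at N9, and that this should keep the cost of closing the ring small. The forecaster concluded that the barrier should be moderate.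

For the transition state, one would expect an N9-N3 distance somewhere between the open gap of the azide and the short bond of the product. The forecaster reasoned that a closure of this kind should put the new bond near the middle of that range. The forecaster concluded that the transition state would be central.

Now to what the calculation gives. The path has a single stage, and the top of that path is a saddle point with a single imaginary frequency of 273i cm-1. The thing to look at here is how close N3 and N9 have come at that top. The optimised structure there has an N9-N3 distance of 1.97 Å at the transition state. The forecast of 1.95 Å for N9-N3 came out 0.02 Å too short, which counts as a hit. The closed ring then ends up with an N9-N3 distance of 1.35 Å at the product end of the path.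

By bond order is meant the Wiberg bond order in the IAO basis, by charge the IAO charge, at B3LYP-D3(BJ)/def2-SVP. How far have the bonds moved by the top of the path? The calculation shows N9-N3 with a bond order of 0.46 at the transition state, with C8-N2 with a bond order of 1.20 and N4-N3 with a bond order of 2.09 beside it. N9-N3 stands at 38% of its change in bond order. The blind forecast that the transition state would be central does not hold: the transition state is early.

Next come the two atoms that join up. The ring nitrogen has a charge of -0.31 e on N9 at the reactant end of the path, and then a charge of -0.17 e on N9 at the transition state. The azide end has a charge of -0.12 e on N3 at the reactant end of the path, and then a charge of -0.06 e on N3 at the transition state.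

That leaves the energies. Energies are given in free energy (harmonic, 1 atm) at ωB97M-V/def2-TZVP//B3LYP-D3(BJ)/def2-SVP in the gas phase, unless something else is named, and a barrier is counted from the reactant at its lowest located minimum. Across the closure as a whole, the calculation has a reaction energy of -1.3 kcal/mol in free energy (harmonic, 1 atm) between the separate, relaxed molecules of the two sides at ωB97M-V/def2-TZVP//B3LYP-D3(BJ)/def2-SVP in the gas phase.

The barrier needs a closer look, starting with what a surrounding medium does to it. Going from the gas phase to a conductor-like polarizable continuum model of acetonitrile at B3LYP-D3(BJ)/def2-SVP, in electronic energy, lowers the barrier, counted from the reactant at its lowest located minimum, by 1.6 kcal/mol. A second treatment of that medium follows: going from the gas phase to the SMD (solvation model based on density) continuum model of acetonitrile at B3LYP-D3(BJ)/def2-SVP, in electronic energy, lowers the barrier, counted from the reactant at its lowest located minimum, by 2.5 kcal/mol. Then comes the other medium: going from the gas phase to a conductor-like polarizable continuum model of toluene at B3LYP-D3(BJ)/def2-SVP, in electronic energy, moves the barrier, counted from the reactant at its lowest located minimum, by 0.8 kcal/mol, which counts as about the same. Its second treatment completes the set: going from the gas phase to the SMD (solvation model based on density) continuum model of toluene at B3LYP-D3(BJ)/def2-SVP, in electronic energy, lowers the barrier, counted from the reactant at its lowest located minimum, by 1.5 kcal/mol.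

Last comes the barrier itself across the methods tried. Keeping the structures of the saddle point and of the minima on both sides as B3LYP-D3(BJ)/def2-SVP gave them, the barrier in free energy (harmonic, 1 atm) above the reactant at its lowest located minimum in the gas phase is 21.4 kcal/mol at B3LYP-D3(BJ)/def2-SVP, 18.6 kcal/mol at B3LYP-D3(BJ)/6-31G(d), 21.3 kcal/mol at B3LYP-D3(BJ)/def2-TZVP, 23.3 kcal/mol at M06-2X/6-311+G(d,p) and 20.8 kcal/mol at ωB97M-V/def2-TZVP. The blind forecast of 24.0 kcal/mol for the barrier in free energy (harmonic, 1 atm) above the reactant at its lowest located minimum at ωB97M-V/def2-TZVP//B3LYP-D3(BJ)/def2-SVP in the gas phase came out 3.2 kcal/mol too high.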